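You want the bonds that have to be made and broken, named by their atom labels: here is the reaction they belong to, `N#C[C:8]1=[C:9](C#N)[C@@H:1]2[CH2:7][CH2:11][C@H:3]1[CH:10]=[C:2]2OC(F)(F)F>>N#C[c:8]1[c:9](C#N)[cH:1][c:2](OC(F)(F)F)[cH:10][cH:3]1.[CH2:7]=[CH2:11]`. As drawn, from left to right, this step is a retro-Diels-Alder loss of an alkene from a bicyclooctadiene to an arene. Which bonds break? Two of them, C1-C7 and C3-C11, both single bonds of the reactant. What do they hold? Read the reactant as a bicycle: C1 and C3 are its two bridgeheads, each bearing one hydrogen, and three bridges of two carbons each run between them. One bridge is C9 and C8, joined by a double bond, with a cyano group on each carbon; C9 is bonded to C1 and C8 to C3. Another bridge is C2 and C10, also joined by a double bond; C2 stands on C1 and bears the trifluoromethoxy group, while C10 stands on C3 and bears one hydrogen. The remaining bridge is C7 and C11, two methylene groups joined by a single bond, with C7 on C1 and C11 on C3. And which bonds are made? No bond forms between atoms that are apart in the reactant: every other change lies along a bond that is already drawn. C11-C7 rises to a double bond. C1-C9, C1-C2, C8-C3 and C3-C10 gain double-bond character, and C9-C8 and C10-C2, the two double bonds of the reactant, become ring bonds of the arene. What is new on the right? The six-membered arene ring of `N#C[c:8]1[cH:3][cH:10][c:2](OC(F)(F)F)[cH:1][c:9]1C#N`, in which C1 stands between C2 and C9 and C3 between C10 and C8, each now with its hydrogen as its one substituent; and ethene, `[CH2:7]=[CH2:11]`, with C7 and C11 as its two methylene ends. In this class one molecule passes through the saddle point; level, geometries and harmonic frequencies: B3LYP-D3(BJ)/def2-SVP, gas phase; both barriers count from the reactant at its lowest located minimum. Zero-point energy is what a molecule's vibrations keep at absolute zero; a barrier takes in its change from starting point to saddle point. In electronic energy 30.6 kcal/mol, with zero-point energy 27.6 kcal/mol: this reaction's correction comes to -3.0 kcal/mol. 113 reactions of the class are counted: their median correction is -2.7 kcal/mol, and four of five run from -3.0 kcal/mol to -2.5 kcal/mol. Taking 2.7 kcal/mol off the electronic barrier of each of these reactions gave the one with zero-point energy to within 0.3 kcal/mol in at least four cases in five: the margin to keep. For this reaction the median correction gives 27.9 kcal/mol, the computed barrier 27.6 kcal/mol: a gap of 0.3 kcal/mol, inside the margin.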